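We begin with the ring of six reacting atoms at the saddle point, and to find those atoms we write the step on the board: `F/[CH:6]=[CH:4]/[CH:7]=[CH2:3].CC(C)C(=O)[CH:2]=[CH2:8]>>CC(C)C(=O)[C@@H:2]1[CH2:3][CH:7]=[CH:4][C@H:6](F)[CH2:8]1`. Going round that ring, we pass C3, C7, C4 and C6, the four-carbon chain of `[CH2:3]=[CH:7]/[CH:4]=[CH:6]/F`, then cross to C8 and C2, the two carbons of the double bond in `[CH2:8]=[CH:2]C(=O)C(C)C`, and so return to C3. Fluorine sits on C6, and the carbonyl group sits on C2. As drawn, from left to right, this step is a Diels-Alder reaction.

Let us read off what has to change. Two bonds form, C3-C2 and C6-C8. In the same step C3-C7 drops to a single bond, C4-C6 drops to a single bond and C2-C8 drops to a single bond, while C7-C4 rises to a double bond. The transition state is endo and s-cis: the oxygen of the carbonyl group on C2 lies on the same side of its bond to C2 as the double bond C2-C8.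

The saddle point and the minima on both sides were optimised at B3LYP-D3(BJ)/def2-SVP in the gas phase, and every other level we take up today is a single point on those structures. So we have two questions for the board. How high is the barrier at each level? And what does each level give for the reaction energy?

The setting, unless another is named: electronic energy, B3LYP-D3(BJ)/def2-SVP, the gas phase, with a barrier measured from the separated molecules. We start with the level of the structures themselves, where the calculation has a barrier of 8.7 kcal/mol in electronic energy above the separated molecules at B3LYP-D3(BJ)/def2-SVP in the gas phase. For the whole step we write down a reaction energy of -45.6 kcal/mol in electronic energy between the separate, relaxed molecules of the two sides at B3LYP-D3(BJ)/def2-SVP in the gas phase.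

Now we change the basis set alone. That single point gives a barrier of 12.5 kcal/mol in electronic energy above the separated molecules at B3LYP-D3(BJ)/def2-TZVP//B3LYP-D3(BJ)/def2-SVP in the gas phase. Let us put the shift beside it: from B3LYP-D3(BJ)/def2-SVP to B3LYP-D3(BJ)/def2-TZVP//B3LYP-D3(BJ)/def2-SVP the barrier, counted from the separated molecules, rises by 3.8 kcal/mol; both barriers are in electronic energy in the gas phase. The whole step now stands at a reaction energy of -39.4 kcal/mol in electronic energy between the separate, relaxed molecules of the two sides at B3LYP-D3(BJ)/def2-TZVP//B3LYP-D3(BJ)/def2-SVP in the gas phase.

Next we hold that basis set and turn to two other functionals, one after the other. With the first of them we reach a barrier of 14.3 kcal/mol in electronic energy above the separated molecules at M06-2X/def2-TZVP//B3LYP-D3(BJ)/def2-SVP in the gas phase. We note the shift again: from B3LYP-D3(BJ)/def2-SVP to M06-2X/def2-TZVP//B3LYP-D3(BJ)/def2-SVP the barrier, counted from the separated molecules, rises by 5.6 kcal/mol; both barriers are in electronic energy in the gas phase. The whole step comes to a reaction energy of -45.9 kcal/mol in electronic energy between the separate, relaxed molecules of the two sides at M06-2X/def2-TZVP//B3LYP-D3(BJ)/def2-SVP in the gas phase.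

The second of the two gives us a barrier of 9.8 kcal/mol in electronic energy above the separated molecules at PBE0-D3(BJ)/def2-TZVP//B3LYP-D3(BJ)/def2-SVP in the gas phase. Beneath it we write a reaction energy of -50.5 kcal/mol in electronic energy between the separate, relaxed molecules of the two sides at PBE0-D3(BJ)/def2-TZVP//B3LYP-D3(BJ)/def2-SVP in the gas phase.

One level remains on our list, and its functional and its basis set both differ from those of the level where we started. Here the board receives a barrier of 15.0 kcal/mol in electronic energy above the separated molecules at ωB97X-D/6-311+G(d,p)//B3LYP-D3(BJ)/def2-SVP in the gas phase. For the whole step we add a reaction energy of -49.3 kcal/mol in electronic energy between the separate, relaxed molecules of the two sides at ωB97X-D/6-311+G(d,p)//B3LYP-D3(BJ)/def2-SVP in the gas phase. The last entry is the shift for this level: from B3LYP-D3(BJ)/def2-SVP to ωB97X-D/6-311+G(d,p)//B3LYP-D3(BJ)/def2-SVP the barrier, counted from the separated molecules, rises by 6.3 kcal/mol; both barriers are in electronic energy in the gas phase.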